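The bonds to be broken and made are read from the reaction as drawn, `c1ccc([C@:5]23[CH:9]=[CH:4][C@H:7]([CH:8]=[CH:10]2)[CH2:2][CH2:1]3)nc1>>c1ccc(-[c:5]2[cH:9][cH:4][cH:7][cH:8][cH:10]2)nc1.[CH2:2]=[CH2:1]`: C5-C1 and C7-C2 have to break, and no pair of atoms unbonded in the reactant has to join. The step drawn here, read from left to right, is a retro-Diels-Alder loss of an alkene from a bicyclooctadiene to an arene. The reactant `c1ccc([C@:5]23[CH:9]=[CH:4][C@H:7]([CH:8]=[CH:10]2)[CH2:2][CH2:1]3)nc1` has C5 and C7 as its bridgeheads, and three two-carbon bridges link them. The bridge of C9 and C4 is drawn with a double bond, as is the bridge of C10 and C8, with C9 and C10 attached to C5, and C4 and C8 attached to C7. The third bridge is saturated: it consists of two methylene groups, with C1 on C5 and C2 on C7. C5 bears a pyridine ring, attached through the ring carbon next to the nitrogen, and carries no hydrogen. C7 bears one hydrogen. No bond of the pyridine ring stands among the bonds that change. With C5-C1 and C7-C2 broken, the saturated bridge departs as ethene, `[CH2:2]=[CH2:1]`, in which C2-C1 rises to a double bond and C1 and C2 each bear two hydrogens. The atoms C5, C9, C4, C7, C8 and C10 stay joined as a six-membered ring. C5-C9, C5-C10, C4-C7 and C7-C8 gain double-bond character, while C9-C4 and C8-C10, drawn as double bonds in the reactant, become bonds of the arene ring in `[cH:7]1[cH:4][cH:9][c:5](-c2ccccn2)[cH:10][cH:8]1`, where C5 keeps the pyridine ring and C7 its hydrogen. On geometries from B3LYP-D3(BJ)/def2-SVP throughout: electronic energies in the gas phase, with barriers from the reactant at its lowest located minimum. At B3LYP-D3(BJ)/def2-SVP this step's barrier is 25.5 kcal/mol, at B3LYP-D3(BJ)/def2-TZVP 23.2 kcal/mol: a move by -2.3 kcal/mol. The class's own record, 113 steps computed alike: a median move of -2.5 kcal/mol, eight of ten from -2.8 kcal/mol to -2.1 kcal/mol: this step lies inside that span. In eight of ten or more of these steps the class's median, added to the barrier at B3LYP-D3(BJ)/def2-SVP, gave the barrier at B3LYP-D3(BJ)/def2-TZVP to within 0.4 kcal/mol: on a next step of the class computed alike allow for that much. This step's own sum, 23.0 kcal/mol, misses its barrier at B3LYP-D3(BJ)/def2-TZVP by 0.2 kcal/mol: within the allowance; without the median added the miss is 2.3 kcal/mol; this step is itself among the 113 steps counted. B3LYP-D3(BJ)/def2-TZVP puts this step's barrier too low: on the same geometries ωB97M-V/def2-TZVP gives 33.0 kcal/mol.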